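Start with the drawing: `CCS/[CH:9]=[CH:3]/[CH:4]=[CH2:8].CC(=O)OC[CH:1]=[O:2]>>CCS[C@@H:9]1[CH:3]=[CH:4][CH2:8][O:2][C@@H:1]1COC(C)=O`. The diene `[CH2:8]=[CH:4]/[CH:3]=[CH:9]/SCC` carries an ethylthio group on its end carbon C9, and its other end, C8, is a bare methylene end. The partner `CC(=O)OC[CH:1]=[O:2]` is an aldehyde: C1 is the carbonyl carbon, O2 its oxygen, and the acetoxymethyl group sits on C1. In the second member the aldehyde is `[O:2]=[CH:1]C(F)F`, with a difluoromethyl group on C1 in its place. The diene stays as it is. Two bonds form, C9-C1 and C8-O2. C3-C4 rises to a double bond, C9-C3 and C4-C8 drop to single bonds, and C1-O2 drops to a single bond. The drawn product has a six-membered ring holding one oxygen. That puts the varied group directly on an atom that gains a bond. The carbon attached to C1 is a methylene carrying the ester oxygen in one member and a carbon carrying two fluorines in the other.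

From these structures the forecaster reasoned that the diene would supply electrons and the aldehyde would accept them. It reasoned that the barrier should fall as C1 became more electrophilic. It reasoned that the ester oxygen of the acetoxymethyl group would pull only mildly across the intervening methylene. The forecaster thought that the two fluorines on the carbon next to C1 would pull much harder. The forecaster expected the difluoromethyl member to have the lower barrier and expected a definite gap between the two.

The level is ωB97M-V/def2-TZVP//B3LYP-D3(BJ)/def2-SVP in the gas phase, the energies are given in electronic energy and a barrier is counted from the separated molecules, unless something else is named. As to the direction of the effect, the blind forecast that the difluoromethyl member would have the lower barrier holds: the barrier in electronic energy above the separated molecules at ωB97M-V/def2-TZVP//B3LYP-D3(BJ)/def2-SVP in the gas phase for the difluoromethyl member, 23.0 kcal/mol, is lower than that for the acetoxymethyl member, 24.3 kcal/mol. The size of the effect: the blind forecast of 4.0 kcal/mol for the gap by which the difluoromethyl member would lie below the other, both barriers taken in electronic energy above the separated molecules at ωB97M-V/def2-TZVP//B3LYP-D3(BJ)/def2-SVP in the gas phase, came out 2.7 kcal/mol too large. For the swap on C1, the barrier in electronic energy above the separated molecules at ωB97M-V/def2-TZVP//B3LYP-D3(BJ)/def2-SVP in the gas phase of the acetoxymethyl member lies 1.3 kcal/mol above that of the difluoromethyl member.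

Now each transition state. In each member the reacting atoms form a ring of six atoms at the transition state, and the shape is endo. The changed group stands on C1. The bond to ask about next is C9-C1, then C8-O2, and for each the question is how far it has come in each member. Bond orders are Wiberg bond orders in the IAO basis, at B3LYP-D3(BJ)/def2-SVP. The two members are about the same in the mean share of their change in bond order that the two forming bonds have made, the share of its change in bond order that C9-C1 has made, the share of its change in bond order that C8-O2 has made and the synchronicity, all at the transition state. On where the saddle point lies along the path, the transition state is central in both members. At the product end of the step, the reaction energy in electronic energy between the separate, relaxed molecules of the two sides at ωB97M-V/def2-TZVP//B3LYP-D3(BJ)/def2-SVP in the gas phase for the difluoromethyl member, -31.2 kcal/mol, is lower than that for the acetoxymethyl member, -27.6 kcal/mol. Set beside those barriers, the barrier in electronic energy above the separated molecules at B3LYP-D3(BJ)/def2-SVP in the gas phase for the acetoxymethyl member, 17.2 kcal/mol, is higher than that for the difluoromethyl member, 15.2 kcal/mol.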